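Which groups sit on the reacting atoms in `Cc1cccc(-[n:6]2[n:5][c:1](C)[o:9][c:3]2=O)c1>>Cc1cccc([N-:6][N+:5]#[C:1]C)c1.O=[C:3]=[O:9]`? N5 and O9 carry no substituent: each is bonded to its two ring neighbours alone. C1 carries a methyl group. C3 carries an exocyclic oxygen as a carbonyl group. N6 carries a phenyl ring, and that phenyl ring has a methyl group of its own, meta to the carbon joined to N6.

As drawn, from left to right, this step is a loss of carbon dioxide from a 1,3,4-oxadiazol-2(3H)-one to a nitrile imine.

What does the reactant look like as a whole? The reactant `Cc1cccc(-[n:6]2[n:5][c:1](C)[o:9][c:3]2=O)c1` is a neutral molecule built on a five-membered ring, which runs from C1 to O9, on to C3, N6 and N5, and back to C1. Every atom of that ring carries a label in the reaction. C1 and C3 are both joined to O9, and N6 is joined to both C3 and N5.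

Which bonds are cut? Two bonds break: C1-O9 and N6-C3. Both lie in the ring, and they share no atom. No pair of atoms that is unbonded in the reactant ends up bonded in the products, and the whole change comes from cutting the ring at these two places.

What leaves? C3, O9 and the carbonyl oxygen on C3 depart as one unit, carbon dioxide `O=[C:3]=[O:9]`. C3-O9 rises to a double bond, and C3 then has two double bonds, one to each oxygen, and no other neighbour.

What stays behind? The remaining fragment `C[C:1]#[N+:5][N-:6]c1cccc(C)c1` holds C1, N5 and N6 as an open chain, with the methyl group still on C1 and the aryl ring still on N6. C1 now has two neighbours, the methyl carbon and N5, and C1-N5 is drawn as a triple bond. N6 also has two neighbours, N5 and the aryl carbon. The reactant carries no formal charge, whereas this fragment is drawn with a positive charge on N5 and a negative charge on N6. The two charges cancel, and the fragment is neutral overall.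

How far a bond has come means the share that it has made of its change in Wiberg bond order between the path's two ends; energies are electronic, at B3LYP-D3(BJ)/def2-SVP, in the gas phase, counted from the minimum at the reactant end of the path. 54.3 kcal/mol is the barrier, +38.4 kcal/mol the reaction energy. The saddle point has C1-O9 at 2.30 Å (bond order 0.14) and N6-C3 at 1.76 Å (bond order 0.54).

The 44 steps of its class, computed alike, have a median of 70% for how far the two breaking bonds have come at the saddle point, and eight of ten lie between 68% and 70%; here it is 70% on the mean: this step lies at the upper edge of that span, within a point of its end. These steps split at their median reaction energy, +37.1 kcal/mol: the less uphill half has its saddle points at a median of 70%, the other half at 70%: within a point of each other: in this class the two halves do not part; this step is of the more uphill half. Beside two other classes computed alike, from the most downhill on, each with its median reaction energy and the median of how far the bonds have come at its saddle points: a 1,3-dipolar cycloaddition of a nitrile sulfide to an alkene, 662 steps: -34.8 kcal/mol, 27%; a Claisen-type [3,3]-sigmatropic rearrangement of an allyl vinyl or allyl aryl ether, sulfide or amine, 2,118 steps: -16.3 kcal/mol, 44%; this step's class, 44 steps: +37.1 kcal/mol, 70%.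

Over the steps of this step's class the bond in C1-O9's place is the further along at the saddle point in 98 of every 100, the one in N6-C3's place in 0; in 2 the two are level or no call can be made; in this step C1-O9 is the further along. A next step of this step's class has 2 points to allow for around the class's median: eight of ten or more of its steps keep within that. At the more reliable ωB97M-V/def2-TZVP the median reaction energy for the 1,3-dipolar cycloaddition of a nitrile sulfide to an alkene would be about -45 kcal/mol in place of -34.8 kcal/mol.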